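The pentafluorophenyl member: `C[C:6](C)=[O+:9][O-:8].Fc1c(F)c(F)c(C[OH:5])c(F)c1F>>C[C:6](C)([O:9][OH:8])[O:5]Cc1c(F)c(F)c(F)c(F)c1F`

The (methoxycarbonyl)methyl member: `C[C:6](C)=[O+:9][O-:8].COC(=O)CC[OH:5]>>COC(=O)CC[O:5][C:6](C)(C)[O:9][OH:8]`

The pair shown is made of two reactions of a single class: from left to right as drawn, an addition of the O-H bond of a single water or alcohol molecule across a carbonyl oxide, computed in the gas phase each time.

One thing differs between the two structures: the group on the methylene carbon of the alcohol, a pentafluorophenyl ring in the pentafluorophenyl member and a (methoxycarbonyl)methyl chain in the (methoxycarbonyl)methyl member. Left-hand side, both members: two separate molecules. One is the carbonyl oxide, with C6 double-bonded to O9, O9 formally positive, and a formally negative O8 attached to O9. The other is the alcohol, with H5 on O5. Right-hand side, both members: one neutral molecule, in which C6 carries O5 as well as O9, and O8 carries the former H5, a hydroperoxide end. Bond changes, told once for both: C6-O5 forms and O8-H5 forms. O5-H5 breaks. C6-O9 drops to a single bond, and the formal charges on O9 and O8 are gone. The changed group sits further off from all of this. On the left-hand side, the methylene carbon stands between the group and O5. On the right-hand side, that methylene carbon still stands between them, with C6 one bond beyond O5.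

For both members the reaction energy is taken between the separate, relaxed molecules of the two sides, right-hand side less left-hand side; lower means more negative or less positive, and a lower member is named only where the two differ by more than 1.0 kcal/mol; the structures of reactants and products were optimised once, at B3LYP-D3(BJ)/def2-SVP, and their harmonic frequencies come from that level too; what is compared throughout is the reaction energy at B3LYP-D3(BJ)/def2-SVP in the gas phase; the conditions behind a free energy are an ideal gas at 1 atm for each molecule, and 298.15 K; two molecules end as one in both reactions: translation and rotation are given up for vibration, a loss of entropy that the free energy counts and the electronic energy does not.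

In electronic energy the pentafluorophenyl member shows a reaction energy of -45.0 kcal/mol, the (methoxycarbonyl)methyl member one of -43.8 kcal/mol: the pentafluorophenyl member is lower in reaction energy by 1.2 kcal/mol.

The pentafluorophenyl member's reaction energy in free energy amounts to -28.0 kcal/mol, the (methoxycarbonyl)methyl member's to -26.7 kcal/mol; the pentafluorophenyl member's reaction energy is the lower of the two, by 1.3 kcal/mol.

The difference, the (methoxycarbonyl)methyl member's reaction energy less the pentafluorophenyl member's, is what a formal exchange would cost or give: the (methoxycarbonyl)methyl member's reaction forwards together with the pentafluorophenyl member's backwards.

The shifts from electronic energy to free energy are +17.0 kcal/mol (the pentafluorophenyl member) and +17.1 kcal/mol (the (methoxycarbonyl)methyl member); that takes the difference from +1.2 kcal/mol to +1.3 kcal/mol: a change of 0.1 kcal/mol.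

In this class, where 132 pairs of 95 reactions are counted, the median sizes are 15.4 kcal/mol for the shift of a reaction energy and 0.7 kcal/mol for the change of a difference; in eight pairs out of ten the change stays at 1.6 kcal/mol or less; 87 pairs can be ranked in electronic energy, and in free energy the ranking is unchanged in 79, reversed in 1 and lost, as too close, in 7; that count includes this pair.

On a further pair from this class, the difference in electronic energy serves as the estimate in free energy, to within 1.6 kcal/mol eight times out of ten; the lower member stays the lower in 79 of 87 pairs that can be ranked; one reaction energy alone shifts by 15.4 kcal/mol in the median, at least double the 0.7 kcal/mol of a difference; agreement between the two settings is counted; the accuracy of the harmonic treatment is a separate matter.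

In this pair the difference changes by 0.1 kcal/mol, within the rule's 1.6 kcal/mol; and the pentafluorophenyl member keeps the lower reaction energy from electronic energy to free energy.

How often such an estimate holds was counted on some computed cases of the class; for further cases it may hold less often.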